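`C1CC1[N+:8](=[CH2:9])[O-:5].C1C[CH:3]=[CH:1]1>>C1CC1[N:8]1[CH2:9][C@H:1]2CC[C@H:3]2[O:5]1`

`c1ccc([N+:8](=[CH2:9])[O-:5])cc1.C1C[CH:3]=[CH:1]1>>c1ccc([N:8]2[CH2:9][C@H:1]3CC[C@H:3]3[O:5]2)cc1`

The two reactions shown share their class: either one, taken from left to right as drawn, is a 1,3-dipolar cycloaddition of a nitrone to an alkene.

Single change between the two drawings: the group on N8, cyclopropyl in the cyclopropyl member, phenyl in the phenyl member. Left-hand side, both members: two separate molecules, a nitrone and cyclobutene. In the nitrone, N8 carries a positive formal charge and holds the methylene carbon C9 by a double bond; O5 is attached to N8 by a single bond and carries the negative formal charge. Cyclobutene has its double bond between C1 and C3. Right-hand side, both members: one neutral molecule with two fused rings. A five-membered ring runs N8, C9, C1, C3, O5 and back to N8, and it shares the C1-C3 edge with the four-membered carbon ring. New on the right: C9-C1 forms, and O5-C3 forms. Gone on the right: both drawn double bonds and both formal charges; C9-N8 drops to a single bond, and C1-C3 drops to a single bond. No drawn bond breaks outright. The changed group is attached directly to N8 on the left-hand side, and N8 is an atom whose bonds change. On the right-hand side it is attached to N8 again, now a ring nitrogen between C9 and O5.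

For both members the reaction energy is taken between the separate, relaxed molecules of the two sides, right-hand side less left-hand side; the reaction energies compared are electronic ones, from the single level B3LYP-D3(BJ)/def2-SVP; lower means further towards the negative; at 1.0 kcal/mol or less apart, two reaction energies are too close to call; the structures of reactants and products were optimised once, in the gas phase, and both media use them. The reaction energies in the gas phase are -40.4 kcal/mol (the cyclopropyl member) and -45.5 kcal/mol (the phenyl member); the phenyl member's reaction energy is the lower of the two, by 5.1 kcal/mol. The cyclopropyl member's reaction energy in a conductor-like polarizable continuum model of toluene amounts to -38.8 kcal/mol, the phenyl member's to -44.0 kcal/mol, so that the phenyl member lies 5.2 kcal/mol lower. The difference, the phenyl member's reaction energy less the cyclopropyl member's, is what a formal exchange would cost or give: the phenyl member's reaction forwards together with the cyclopropyl member's backwards. On going from the gas phase to the conductor-like model of toluene the reaction energy of the cyclopropyl member shifts by +1.6 kcal/mol, the one of the phenyl member by +1.5 kcal/mol; that takes the difference from -5.1 kcal/mol to -5.2 kcal/mol: a change of 0.1 kcal/mol. For 542 counted pairs from 654 reactions of the class, a pair's difference changes by a median of 0.4 kcal/mol, against 2.2 kcal/mol for a reaction energy alone, both as sizes; in eight pairs out of ten the change is 0.8 kcal/mol or less; for the 389 pairs that can be ranked in the gas phase, the ranking in the conductor-like model of toluene is the same in 359, reversed in none and too close to call in 30; this pair was itself counted for the class. If a pair is a new one of this class, no correction is applied: the difference in the gas phase is taken over in the conductor-like model of toluene, and eight times out of ten that misses by 0.8 kcal/mol or less; the ranking is kept in 359 of 389 ranked pairs; a difference changes by 0.4 kcal/mol in the median, a reaction energy on its own shifts by 2.2 kcal/mol: at least twice as much; whether the continuum model is right in itself, these counts do not say. Carried over unchanged, this pair's difference would be off by 0.1 kcal/mol, within the 0.8 kcal/mol allowed; and the phenyl member keeps the lower reaction energy from the gas phase to the conductor-like model of toluene.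

How often such an estimate holds was counted on some computed cases of the class; for further cases it may hold less often.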